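Begin with what the forecaster could see, and what not: the structures and the changing bonds were in front of it, and no number of the calculation was. You start from the same place, so here is the step as drawn: `CCC(=O)[CH:9](C(=O)CC)[CH2:2][S@:3](C)=[O:7]>>CCC(=O)[C:9](C(=O)CC)=[CH2:2].C[S:3][OH:7]`. The step drawn here, read from left to right, is a sulfoxide syn elimination.

Read the left side with me. C9 holds two ketone groups, the hydrogen H9 and the methylene carbon C2. C2 is bonded to S3, and S3 carries a methyl group and the oxygen O7. What has to change? The H9-O7 bond forms, the H9-C9 bond breaks, the C2-S3 bond breaks, S3-O7 drops to a single bond, and C9-C2 rises to a double bond. So the hydrogen passes from carbon to oxygen, and the sulfur fragment leaves with it.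

What can you reason from the drawing alone? The forecaster reasoned that two ketone groups on one carbon made H9 very acidic for a hydrogen on carbon. It reasoned that negative character developing on C9 at the transition state would spread onto both carbonyl oxygens. The forecaster thought the new double bond would be conjugated to both carbonyl groups and would stabilize the product as well. The forecaster concluded that both effects would push the barrier down. And the hydrogen in transit? The forecaster pictured H9 roughly midway between C9 and O7 and slightly closer to the accepting oxygen. It expected the bond to C9 to be clearly stretched. The forecaster judged that stabilization already present at the transition state would make that structure central, neither reactant-like nor product-like.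

Now open the calculation. How high is the climb? The setting, unless another is named: electronic energy, ωB97M-V/def2-TZVP//B3LYP-D3(BJ)/def2-SVP, the gas phase, with a barrier measured from the minimum at the reactant end of the path. With the saddle point and the minima on both sides kept as optimised at B3LYP-D3(BJ)/def2-SVP, the barrier in electronic energy above the minimum at the reactant end of the path in the gas phase comes to 10.0 kcal/mol at B3LYP-D3(BJ)/def2-SVP, 15.2 kcal/mol at M06-2X/def2-TZVP, 9.2 kcal/mol at PBE0-D3(BJ)/def2-SVP, 14.9 kcal/mol at ωB97X-D/6-311+G(d,p) and 17.1 kcal/mol at ωB97M-V/def2-TZVP. The blind forecast of 22.0 kcal/mol for the barrier in electronic energy above the minimum at the reactant end of the path at ωB97M-V/def2-TZVP//B3LYP-D3(BJ)/def2-SVP in the gas phase was 4.9 kcal/mol too high. Across the whole step you then have a reaction energy of 12.4 kcal/mol in electronic energy between the minima at the two ends of the path at ωB97M-V/def2-TZVP//B3LYP-D3(BJ)/def2-SVP in the gas phase.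

Next, take the bonds one at a time, beginning at the hydrogen. How far has H9 travelled from C9? The reactant structure has an H9-C9 distance of 1.12 Å at the reactant end of the path, and the saddle point has an H9-C9 distance of 1.42 Å at the transition state. The forecast of 1.35 Å for H9-C9 was 0.07 Å too short, which counts as a hit. Now the other side of the transfer, where you meet an H9-O7 distance of 0.98 Å at the product end of the path and an H9-O7 distance of 1.23 Å at the transition state. The forecast of 1.25 Å for H9-O7 was 0.02 Å too long, which counts as a hit. And the carbon-sulfur bond? The optimised structures give a C2-S3 distance of 1.87 Å at the reactant end of the path and a C2-S3 distance of 1.99 Å at the transition state.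

Distances are one view of the saddle point, and electron counts are another. The charges are IAO charges and the bond orders are of Wiberg's kind, in the IAO basis, at B3LYP-D3(BJ)/def2-SVP. The two bonds at the hydrogen show an H9-O7 bond order of 0.46 at the transition state and an H9-C9 bond order of 0.38. Around C2 you find a C2-S3 bond order of 0.75 and a C9-C2 bond order of 1.12. What about the charges? The path starts with a charge of -0.86 e on O7 at the reactant end of the path and reaches a charge of -0.70 e on O7 at the transition state. At sulfur the same two points give a charge of 1.02 e on S3 at the reactant end of the path and a charge of 0.87 e on S3 at the transition state.

How far has each bond come? H9-O7 has made 53% of its change in bond order. H9-C9 has made 56% of its change in bond order. C2-S3 has made 13% of its change in bond order. On average the three forming and breaking bonds stand at 41% of their change in bond order. The structure has a synchronicity of 0.66 at the transition state. What kind of transition state is this, then? The blind forecast that the transition state would be central holds: this is a central transition state.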